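In `C[CH:5]=[N+:3]=[N-:8].C[C:9](C)=[CH:6]C=O>>C[C@H:5]1[N:3]=[N:8][C@@H:6](C=O)[C:9]1(C)C`, the bonds to be made are C5-C9 and N8-C6, and no bond has to be broken outright. As drawn, from left to right, this step is a 1,3-dipolar cycloaddition of a diazo compound to an alkene. On the left side stand two neutral molecules. Diazoethane is the chain C5, N3, N8, with the formal positive charge on N3 and the formal negative charge on N8; C5 carries one methyl group and one hydrogen. The second molecule is an unsaturated aldehyde, whose double bond C9-C6 links C9, bearing two methyl groups, to C6, bearing one hydrogen and the aldehyde group. On the right side stands one molecule, a five-membered ring that runs C5, N3, N8, C6, C9 and closes back to C5. C5-N3 drops to a single bond. C9-C6 drops to a single bond as well. The ring carries no formal charge. In this product, C9 has four carbon neighbours: its two methyl groups, C5 and C6. C5 and C6 are stereocentres, each drawn with a defined configuration. Both levels are run on one set of geometries, from B3LYP-D3(BJ)/def2-SVP; the comparison is of electronic energies in the gas phase; by reaction energy is meant the difference between the separate, relaxed molecules of the two sides. From B3LYP/def2-SVP to B3LYP-D3(BJ)/def2-SVP this step's reaction energy goes from -18.3 kcal/mol to -26.9 kcal/mol: a shift of -8.6 kcal/mol. In this class, with 719 steps counted, the median shift is -7.8 kcal/mol, with eight of ten between -9.7 kcal/mol and -6.3 kcal/mol; this step is among those counted and lies inside that span. On a further step of the class, the class's rule gives that step's reaction energy at B3LYP-D3(BJ)/def2-SVP as the one at B3LYP/def2-SVP less 7.8 kcal/mol, usually to within 1.9 kcal/mol (how far that span reaches from its median); the margin is on the shift between the two levels alone, not on how accurate either level is. For this step the rule yields -18.3 kcal/mol less 7.8 kcal/mol, that is -26.1 kcal/mol, against -26.9 kcal/mol at B3LYP-D3(BJ)/def2-SVP; the difference, 0.8 kcal/mol, is inside the margin.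

How often such an estimate holds was counted on some computed cases of the class; for further cases it may hold less often.

With the geometries unchanged, a better level, ωB97M-V/def2-TZVP, gives this step a reaction energy of -35.8 kcal/mol.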